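`CC(C)(C)[C:3]([N-:7][N+:1]#[C:9]C)=[C:8](C)[CH3:5]`

The question is how high the barrier of the step below is, and which number is meant when that barrier is quoted.

Begin with the structures. C3 carries a tert-butyl group, is bonded to N7 and is double-bonded to C8. C8 carries two methyl groups, and C5 is the carbon of one of them, with H5 among its hydrogens. N7 bears the formal negative charge and N1 the formal positive charge. N1 is triple-bonded to C9, which carries a methyl group. The reaction as drawn is `CC(C)(C)[C:3]([N-:7][N+:1]#[C:9]C)=[C:8](C)[CH3:5]>>CC(C)(C)/[C:3](=[N:7]/[N:1]=[CH:9]/C)[C:8](C)=[CH2:5]`.

The hydrogen H5 starts on C5 and ends on C9, so H5-C5 breaks and H5-C9 forms. In the same step C5-C8 rises to a double bond, C3-N7 rises to a double bond, N1-C9 drops to a double bond and C8-C3 drops to a single bond. The step drawn here, read from left to right, is a [1,6] shift of hydrogen from a methyl group, cis to the dipole on the far carbon of the vinyl group, to the nitrile carbon of an N-vinyl nitrile imine, giving an azine. This shift is one of two rival steps of this nitrile imine, and this calculation does not show it to beat the other, ring closure to a 4H-pyrazole.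

What is open can be put as three questions. How high is the saddle point that carries H5 between these two carbons? How far does its height move from one kind of energy to the next? What happens to the figure when the count starts somewhere else?

Energies are given in electronic energy at ωB97M-V/def2-TZVP//B3LYP-D3(BJ)/def2-SVP in the gas phase and a barrier is counted from the reactant at its lowest located minimum, unless something else is named. The step has a barrier that comes to 20.5 kcal/mol in electronic energy above the reactant at its lowest located minimum at ωB97M-V/def2-TZVP//B3LYP-D3(BJ)/def2-SVP in the gas phase.

Now take the kinds of energy in turn. Zero-point energy is the vibrational energy that a molecule keeps even at absolute zero. With that term included, the step has a barrier that comes to 17.6 kcal/mol in electronic energy with zero-point energy above the reactant at its lowest located minimum at ωB97M-V/def2-TZVP//B3LYP-D3(BJ)/def2-SVP in the gas phase. As a correction, going from electronic energy to electronic energy with zero-point energy at B3LYP-D3(BJ)/def2-SVP in the gas phase lowers the barrier, counted from the reactant at its lowest located minimum, by 2.9 kcal/mol.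

Enthalpy is the next kind, and the step has a barrier that comes to 16.9 kcal/mol in enthalpy above the reactant at its lowest located minimum at ωB97M-V/def2-TZVP//B3LYP-D3(BJ)/def2-SVP in the gas phase. As a correction, going from electronic energy to enthalpy at B3LYP-D3(BJ)/def2-SVP in the gas phase lowers the barrier, counted from the reactant at its lowest located minimum, by 3.6 kcal/mol.

The harmonic treatment of free energy gives a barrier that comes to 18.9 kcal/mol in free energy (harmonic, 1 atm) above the reactant at its lowest located minimum at ωB97M-V/def2-TZVP//B3LYP-D3(BJ)/def2-SVP in the gas phase. Treating the low modes after Grimme gives a barrier that comes to 18.4 kcal/mol in free energy (low modes after Grimme, 1 atm) above the reactant at its lowest located minimum at ωB97M-V/def2-TZVP//B3LYP-D3(BJ)/def2-SVP in the gas phase.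

The standard state comes next. The harmonic treatment now gives a barrier that comes to 18.9 kcal/mol in free energy (harmonic, 1 M) above the reactant at its lowest located minimum at ωB97M-V/def2-TZVP//B3LYP-D3(BJ)/def2-SVP in the gas phase. With the low modes after Grimme, the same standard state gives a barrier that comes to 18.4 kcal/mol in free energy (low modes after Grimme, 1 M) above the reactant at its lowest located minimum at ωB97M-V/def2-TZVP//B3LYP-D3(BJ)/def2-SVP in the gas phase.

From where is the barrier counted? All the figures so far start at the reactant at its lowest located minimum. The minimum at the reactant end of the path is a starting point of its own, and from there the step has a barrier that comes to 20.6 kcal/mol in electronic energy above the minimum at the reactant end of the path at ωB97M-V/def2-TZVP//B3LYP-D3(BJ)/def2-SVP in the gas phase.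

Where does the step lead? The path ends at the azine `C=C(C)/C(=N\N=C\C)C(C)(C)C`. The step has a -35.8 kcal/mol reaction energy in electronic energy between the minima at the two ends of the path at ωB97M-V/def2-TZVP//B3LYP-D3(BJ)/def2-SVP in the gas phase. The step has a -29.2 kcal/mol reaction energy in electronic energy between the minima at the two ends of the path at B3LYP-D3(BJ)/def2-SVP in the gas phase.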